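Three bonds have to be made or broken in `C[N+:9](C)(C)[N-:8][C:7](=[O:2])[CH2:1]c1ccc(Cl)cc1>>C[N:9](C)C.Clc1ccc([CH2:1][N:8]=[C:7]=[O:2])cc1`: C1-N8 forms, C1-C7 breaks and N8-N9 breaks. The step drawn here, read from left to right, is a Curtius-type rearrangement of an N-acyl aminimide, the carbon group passing from the acyl carbon to nitrogen as the tertiary amine leaves.

What can be taken from the drawing alone? N9 bears three methyl groups and a formal positive charge. N8 bears a formal negative charge and is bonded to N9 and to the acyl carbon C7. C7 carries O2 by a double bond and is also bonded to C1, a methylene carbon that holds the chlorophenyl ring. On the right-hand side, N9 stands in a neutral amine with its three methyl groups, C1 sits on N8, and N8, C7 and O2 form a chain with two double bonds: C7-N8 rises to a double bond. C1 is bonded to C7 on the left and to N8 on the right. C7 and N8 stay bonded on both sides, so C1 shifts across that link.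

Here the drawing falls silent, and the calculation has to speak. Unless something else is named, an energy here is an electronic energy at B3LYP-D3(BJ)/def2-SVP in the gas phase and a barrier is counted from the minimum at the reactant end of the path. In the same way, bond orders are Wiberg bond orders in the IAO basis and charges are IAO charges.

Which distances does the calculation find for C1-N8, C1-C7 and N8-N9 at a point on the climb? The point at 25% of the stretch of the path in which the bonds change has an electronic energy at B3LYP-D3(BJ)/def2-SVP in the gas phase of 24.6 kcal/mol above the minimum at the reactant end of the path, with 2.21 Å for C1-N8 (bond order 0.11), 1.67 Å for C1-C7 (0.74), 1.97 Å for N8-N9 (0.56).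

Where does the transition state lie? 42% of the stretch of the path in which the bonds change lies before the transition state.

How far have the bonds on C1 and N8 come there, in bond order? The three forming and breaking bonds have made 51% of their change in bond order at the transition state, on average: by that measure (under 40% early, over 60% late) it is central; where it lies on the way, in per cent of the stretch, is another measure.

How high is that transition state? The calculation gives a 31.4 kcal/mol barrier above the minimum at the reactant end of the path, in electronic energy at B3LYP-D3(BJ)/def2-SVP in the gas phase. Beside it stands a 37.2 kcal/mol barrier above the minimum at the reactant end of the path, in electronic energy at ωB97M-V/def2-TZVP//B3LYP-D3(BJ)/def2-SVP in the gas phase.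

Which has come further at the transition state, N8-N9 or C1-N8? At the transition state, N8-N9 is further along than C1-N8.

And how does C1-C7 stand against N8-N9 there? At the transition state, C1-C7 is less advanced than N8-N9.

Do the bonds change together or one after the other? Along the path N8-N9 changes before C1-N8.

At which places on the path do N8-N9 and C1-N8 reach their midpoints? N8-N9 is half changed at 30% of the stretch of the path in which the bonds change, and C1-N8 is half changed at 58% of that stretch.

What is left of N8-N9 and C1-C7 further along, and how strong is C1-N8 by then? The point at 75% of the stretch of the path in which the bonds change has an electronic energy at B3LYP-D3(BJ)/def2-SVP in the gas phase of 10.0 kcal/mol above the minimum at the reactant end of the path, with 1.72 Å for C1-N8 (bond order 0.72), 2.07 Å for C1-C7 (0.12), 2.59 Å for N8-N9 (0.01). The path goes on beyond the point at 75% of that stretch: the energy there is still 35.3 kcal/mol above the minimum at the product end of the path. The step has a reaction energy of -25.3 kcal/mol between the minima at the two ends of the path, in electronic energy at B3LYP-D3(BJ)/def2-SVP in the gas phase.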